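In the ketene `O=[C:4]=[CH:2]Cl`, a chlorine sits on C2, and C2 is bonded to the central carbon C4, which carries the terminal oxygen. In the aldehyde `FC(F)C[CH:9]=[O:5]`, C9 carries O5, one hydrogen and a methylene group, and that methylene group ends in a difluoromethyl group. In the product `O=[C:4]1[C@@H:2](Cl)[C@H:9](CC(F)F)[O:5]1`, the chlorine remains on C2, the chain remains on C9, and C4 keeps its terminal oxygen. As drawn, from left to right, this step is a [2+2] cycloaddition of a ketene with a carbonyl compound to a beta-lactone. C2-C9 and C4-O5 form, while C2-C4 and C9-O5 each drop to a single bond. The product holds a four-membered ring.

From the structures, the forecaster reasoned that the lone pair of O5 would attack C4 first and that C2-C9 would form later. The forecaster reasoned that the chlorine would make C4 more electrophilic and lower the barrier. The forecaster judged that the effects of the fluorines on C9 and O5 would roughly offset. The forecaster reasoned that the aldehyde would have to twist out of plane and that the bonding at the transition state would be unbalanced. For the overall energy, the forecaster reasoned that two pi bonds would be traded for two new sigma bonds. The forecaster expected the high-energy cumulene and the strong ester-like carbonyl to outweigh the cost of the ring, so that the step would release energy.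

How high is the saddle point? What follows is electronic energy at ωB97M-V/def2-TZVP on geometries from B3LYP-D3(BJ)/def2-SVP in the gas phase wherever nothing else is named, with each barrier counted from the separated molecules. For this step the calculation gives a barrier in electronic energy above the separated molecules at ωB97M-V/def2-TZVP//B3LYP-D3(BJ)/def2-SVP in the gas phase that comes to 16.8 kcal/mol. The blind forecast of 27.0 kcal/mol for the barrier in electronic energy above the separated molecules at ωB97M-V/def2-TZVP//B3LYP-D3(BJ)/def2-SVP in the gas phase was 10.2 kcal/mol too high.

The same structures can also be evaluated with other methods. Keeping the structures of the saddle point and of the minima on both sides as B3LYP-D3(BJ)/def2-SVP gave them, the barrier in electronic energy above the separated molecules in the gas phase is 11.3 kcal/mol at B3LYP-D3(BJ)/def2-SVP, 9.9 kcal/mol at B3LYP-D3(BJ)/6-31G(d), 14.4 kcal/mol at M06-2X/6-31G(d), 11.8 kcal/mol at PBE0-D3(BJ)/def2-TZVP and 16.8 kcal/mol at ωB97M-V/def2-TZVP. Each of these can then be set beside the method that produced the geometries. In electronic energy in the gas phase, the change from B3LYP-D3(BJ)/def2-SVP to B3LYP-D3(BJ)/6-31G(d)//B3LYP-D3(BJ)/def2-SVP lowers the barrier, counted from the separated molecules, by 1.4 kcal/mol. Likewise, in electronic energy in the gas phase, the change from B3LYP-D3(BJ)/def2-SVP to M06-2X/6-31G(d)//B3LYP-D3(BJ)/def2-SVP raises the barrier, counted from the separated molecules, by 3.1 kcal/mol. Lastly, in electronic energy in the gas phase, the change from B3LYP-D3(BJ)/def2-SVP to PBE0-D3(BJ)/def2-TZVP//B3LYP-D3(BJ)/def2-SVP moves the barrier, counted from the separated molecules, by 0.6 kcal/mol, which counts as about the same.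

What remains is where the step leads. The overall step comes with a reaction energy of -38.4 kcal/mol in electronic energy between the separate, relaxed molecules of the two sides at ωB97M-V/def2-TZVP//B3LYP-D3(BJ)/def2-SVP in the gas phase. The blind forecast of -24.0 kcal/mol for the reaction energy in electronic energy between the separate, relaxed molecules of the two sides at ωB97M-V/def2-TZVP//B3LYP-D3(BJ)/def2-SVP in the gas phase was 14.4 kcal/mol too high. Beside it stands a reaction energy of -34.0 kcal/mol in electronic energy between the minima at the two ends of the path at ωB97M-V/def2-TZVP//B3LYP-D3(BJ)/def2-SVP in the gas phase. The final figure is a reaction energy of -31.5 kcal/mol in electronic energy between the minima at the two ends of the path at B3LYP-D3(BJ)/def2-SVP in the gas phase.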